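`O=[N+]([O-])[C:1]1=[C:2](Cl)[C@H:9]2CC[C@@H:4]1[C:7]2=[O:3]`

The bonds to look at are C9-C7 and C4-C7, in `O=[N+]([O-])[C:1]1=[C:2](Cl)[C@H:9]2CC[C@@H:4]1[C:7]2=[O:3]>>[O+:3]#[C-:7].O=[N+]([O-])[C:1]1=[CH:4]CC[CH:9]=[C:2]1Cl`. As drawn, from left to right, this step is a cheletropic loss of carbon monoxide from a cyclic ketone to a diene. On the left stands one molecule, a bridged bicyclic ketone built on a six-membered carbon ring. The ketone carbon C7 is the bridge, bonded to C9 and to C4, and it carries O3 through a double bond. C9 and C4 each bear one hydrogen and one methylene group, and those two methylene groups are bonded to each other. The other side of the ring is C1 and C2, joined by a double bond, with C1 bonded to C4 and C2 bonded to C9. C1 carries the nitro group and C2 carries chlorine. C9 and C4 are drawn as stereocentres in the ketone and are no stereocentres in the diene. On the right stand two molecules. One is carbon monoxide, C7 and O3 alone, drawn with a triple bond, a formal plus on O3 and a formal minus on C7. The other is a six-membered carbon ring with two neighbouring double bonds. C9-C7 and C4-C7 break, and no two atoms that were apart on the left are bonded on the right. C9-C2 rises to a double bond, C1-C4 rises to a double bond, and C2-C1 drops to a single bond. The nitro group and the chlorine sit on the two inner carbons of the diene, C1 and C2, and C4 and C9 are its outer ends. Each reaction energy is taken between the separate, relaxed molecules of the two sides; the geometries come from B3LYP-D3(BJ)/def2-SVP and stay the same at both levels; the comparison is of electronic energies in the gas phase. This step's reaction energy is 11.0 kcal/mol at B3LYP-D3(BJ)/def2-SVP and 5.4 kcal/mol at B3LYP-D3(BJ)/def2-TZVP: a shift of -5.6 kcal/mol. Within the class, over 454 counted steps, the median shift is -6.3 kcal/mol and eight of ten fall between -6.9 kcal/mol and -5.6 kcal/mol; this step, one of those counted, lies at the upper end of that span. Given a further step of the class, take 6.3 kcal/mol off its reaction energy at B3LYP-D3(BJ)/def2-SVP to estimate the one at B3LYP-D3(BJ)/def2-TZVP, allowing 0.7 kcal/mol, that span's farthest reach from its median; the margin tells how well the one level can stand in for the other in this class, not how accurate either is. This step by the rule: 11.0 kcal/mol less 6.3 kcal/mol comes to 4.7 kcal/mol; the value computed at B3LYP-D3(BJ)/def2-TZVP is 5.4 kcal/mol, a gap of 0.7 kcal/mol, inside the margin.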